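In `ClC[CH2:7][CH2:2][O:5][CH:1]=[O:6]>>[OH:6][CH:1]=[O:5].ClC[CH:7]=[CH2:2]`, the bond to make is H7-O6, and the bonds to break are H7-C7 and C2-O5. The step drawn here, read from left to right, is an ester pyrolysis (syn elimination of an acid from a carboxylic or carbonic ester). The starting material, `[O:6]=[CH:1][O:5][CH2:2][CH2:7]CCl`, is a formate ester on a three-carbon chain: O5 links the formyl carbon C1 to the methylene carbon C2, and the chain ends in a chloromethyl group. C7, bonded to C2, is a methylene carbon too; it holds H7 and carries that chloromethyl group. C1 bears one hydrogen and the carbonyl oxygen O6. The product side has two molecules. One is formic acid, `[O:5]=[CH:1][OH:6]`. There O5-C1 rises to a double bond and C1-O6 drops to a single bond. The other is allyl chloride, `[CH2:2]=[CH:7]CCl`. There C7-C2 rises to a double bond, with the chloromethyl group on C7 and a methylene end at C2. At the transition state the reacting atoms form a ring of six atoms. The energies are electronic, in the gas phase; the two levels differ in how the energy is computed, not in the structures: the geometries are those of B3LYP-D3(BJ)/def2-SVP; reaction energies are differences between the separate, relaxed molecules of the two sides. This step's reaction energy is 22.4 kcal/mol at B3LYP-D3(BJ)/def2-SVP and 19.1 kcal/mol at ωB97M-V/def2-TZVP; the shift is -3.3 kcal/mol. In this class, with 220 steps counted, the shift has its median at -2.0 kcal/mol; -3.3 kcal/mol to -0.9 kcal/mol holds eight of ten; among those counted, this step lies at the lower end of that span. With a further step of this class in hand, take 2.0 kcal/mol off its reaction energy at B3LYP-D3(BJ)/def2-SVP to estimate the one at ωB97M-V/def2-TZVP, allowing 1.3 kcal/mol (how far that span reaches from its median); the margin tells how well the one level can stand in for the other in this class, not how accurate either is. Worked on this step, 22.4 kcal/mol less 2.0 kcal/mol makes 20.4 kcal/mol; at ωB97M-V/def2-TZVP the calculation gives 19.1 kcal/mol, a gap of 1.3 kcal/mol, inside the margin.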